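Look at the two molecules as drawn before you think about any energy. The first, `[CH:3]#[N+:7][NH-:8]`, is a chain of three heavy atoms: C3 bears one hydrogen, N7 in the middle carries the formal positive charge, and N8 at the far end carries one hydrogen and the formal negative charge. The second, `CC[C:5]#[C:6]C(=O)OC`, is an alkyne with an ethyl group on C5 and a methyl ester group on C6. What has to happen? C3-C6 forms and N8-C5 forms, and the product `CC[c:5]1[nH:8][n:7][cH:3][c:6]1C(=O)OC` is a ring of five atoms drawn with the hydrogen still on N8.

How high would you put the climb from the structures alone? The forecaster reasoned that N8 would pair well with C5 and C3 with C6, a complementary match of the ends. It thought the ethyl group should offset this slightly. The forecaster judged the three-atom partner to be small and very reactive, and so a low barrier was expected. For the reaction energy, the forecaster argued that pi bonds would be traded for two sigma bonds and a stabilised ring. It reasoned that consuming a charge-separated species should release considerable energy, so a strongly negative value was expected.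

Now you need a convention: the level is ωB97M-V/def2-TZVP//B3LYP-D3(BJ)/def2-SVP in the gas phase and the energies are given in electronic energy, unless something else is named; a barrier is counted from the separated molecules. For this saddle point the calculation gives a 6.2 kcal/mol barrier in electronic energy above the separated molecules at ωB97M-V/def2-TZVP//B3LYP-D3(BJ)/def2-SVP in the gas phase. On that climb, the blind forecast of 9.0 kcal/mol for the barrier in electronic energy above the separated molecules at ωB97M-V/def2-TZVP//B3LYP-D3(BJ)/def2-SVP in the gas phase came out 2.8 kcal/mol too high. Across the whole step you find a reaction energy of -118.4 kcal/mol in electronic energy between the separate, relaxed molecules of the two sides at ωB97M-V/def2-TZVP//B3LYP-D3(BJ)/def2-SVP in the gas phase. The blind forecast of -88.0 kcal/mol for the reaction energy in electronic energy between the separate, relaxed molecules of the two sides at ωB97M-V/def2-TZVP//B3LYP-D3(BJ)/def2-SVP in the gas phase came out 30.4 kcal/mol too high.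

Is that one figure the barrier? It is one of several, all for the same saddle point. Start with the kind of energy. With the vibrational ground level included you have a 7.1 kcal/mol barrier in electronic energy with zero-point energy above the separated molecules at ωB97M-V/def2-TZVP//B3LYP-D3(BJ)/def2-SVP in the gas phase. The enthalpy of activation is the enthalpy of the saddle point minus that of the starting molecules, thermal terms included. Here it comes as a 6.6 kcal/mol barrier in enthalpy above the separated molecules at ωB97M-V/def2-TZVP//B3LYP-D3(BJ)/def2-SVP in the gas phase. What about the free energy? Going from electronic energy to free energy (harmonic, 1 atm) at B3LYP-D3(BJ)/def2-SVP in the gas phase raises the barrier, counted from the separated molecules, by 13.1 kcal/mol. The harmonic treatment yields a 19.3 kcal/mol barrier in free energy (harmonic, 1 atm) above the separated molecules at ωB97M-V/def2-TZVP//B3LYP-D3(BJ)/def2-SVP in the gas phase. Treat the low modes differently and the result is a 19.3 kcal/mol barrier in free energy (low modes after Grimme, 1 atm) above the separated molecules at ωB97M-V/def2-TZVP//B3LYP-D3(BJ)/def2-SVP in the gas phase. Change the standard state and you read a 17.4 kcal/mol barrier in free energy (low modes after Grimme, 1 M) above the separated molecules at ωB97M-V/def2-TZVP//B3LYP-D3(BJ)/def2-SVP in the gas phase.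

Then the level of theory, on unchanged geometries: with the saddle point and the minima on both sides kept as optimised at B3LYP-D3(BJ)/def2-SVP, the barrier in electronic energy above the separated molecules in the gas phase comes to 3.7 kcal/mol at B3LYP-D3(BJ)/def2-SVP, 6.3 kcal/mol at B3LYP-D3(BJ)/def2-TZVP, 4.0 kcal/mol at M06-2X/6-31G(d), 7.1 kcal/mol at ωB97X-D/6-311+G(d,p) and 6.2 kcal/mol at ωB97M-V/def2-TZVP. Against the geometry's own level, going from B3LYP-D3(BJ)/def2-SVP to B3LYP-D3(BJ)/def2-TZVP//B3LYP-D3(BJ)/def2-SVP, in electronic energy in the gas phase, raises the barrier, counted from the separated molecules, by 2.6 kcal/mol. Next, going from B3LYP-D3(BJ)/def2-SVP to M06-2X/6-31G(d)//B3LYP-D3(BJ)/def2-SVP, in electronic energy in the gas phase, moves the barrier, counted from the separated molecules, by 0.3 kcal/mol, which counts as about the same. Finally, going from B3LYP-D3(BJ)/def2-SVP to ωB97X-D/6-311+G(d,p)//B3LYP-D3(BJ)/def2-SVP, in electronic energy in the gas phase, raises the barrier, counted from the separated molecules, by 3.4 kcal/mol.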